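`[CH3:6][OH:4].COc1cccc([C:9](C(F)F)=[O:7])c1`

Take H6-C9, H4-O7, H6-C6 and O4-H4, the four bonds to be made or broken in this reaction: `[CH3:6][OH:4].COc1cccc([C:9](C(F)F)=[O:7])c1>>[CH2:6]=[O:4].COc1cccc([C@H:9](C(F)F)[OH:7])c1`. As drawn, from left to right, this step is an uncatalysed transfer of two hydrogens from an alcohol to a carbonyl group. What are the two molecules? The alcohol is methanol: C6 carries three hydrogens, one of them H6, and O4 carries H4. The carbonyl partner is a ketone. Its carbonyl carbon, C9, bears a difluoromethyl group and a benzene ring, and that ring has a methoxy group meta to the carbon joined to C9. Where do the four bonds lie? H6-C6 and O4-H4 both stand in methanol, and both break. C9 and O7 carry no hydrogen as drawn; H6-C9 is a new bond at the carbonyl carbon, and H4-O7 is a new bond at the carbonyl oxygen. And the bonds between the heavy atoms? C6-O4 is single in methanol and rises to a double bond. C9-O7 is double in the ketone and drops to a single bond. What stands on the right? One product is formaldehyde, with two hydrogens left on C6. The other is a secondary alcohol: C9 now bears the former H6 and a hydroxyl group, and it is drawn as a stereocentre with one configuration. Measured from the separated molecules, the two barriers share one level, B3LYP-D3(BJ)/def2-SVP in the gas phase, which also gave geometries and harmonic frequencies; in this class two molecules meet at the saddle point. The energy that vibrations keep at absolute zero, the zero-point energy, differs between starting point and saddle point: that difference is added to the electronic barrier. This step's barrier goes from 22.2 kcal/mol in electronic energy to 19.3 kcal/mol with zero-point energy: by -2.9 kcal/mol. Over 131 counted steps of the class: a median correction of -2.4 kcal/mol, -2.9 kcal/mol to -2.0 kcal/mol for four in five; this step's correction lies at the lower end of that range. Taking 2.4 kcal/mol off the electronic barrier of each of these steps gave the one with zero-point energy to within 0.5 kcal/mol in at least four cases in five: the margin to keep. The rule's answer for this step is 19.8 kcal/mol, the calculated barrier 19.3 kcal/mol; they part by 0.5 kcal/mol: inside the margin. This step's electronic barrier is better taken from ωB97M-V/def2-TZVP, which on the same geometries gives 31.3 kcal/mol.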